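Which bonds have to be made and broken in `[BH3-:5][NH3+:1].C/[CH:7]=[N:6]/c1ccc(F)cc1>>[BH2:5][NH2:1].C[CH2:7][NH:6]c1ccc(F)cc1`? The step drawn here, read from left to right, is a transfer of two hydrogens from an amine borane to an imine.

Which bonds involve H1? On the left H1 sits on the nitrogen N1 of the amine borane, and on the right it sits on N6, the nitrogen of the imine: H1-N1 breaks and H1-N6 forms.

Which bonds involve H5? On the left H5 sits on the boron B5, and on the right it sits on C7, the carbon of the imine: B5-H5 breaks and H5-C7 forms.

What becomes of the link between the two imine atoms? On the left C7 and N6 are joined by a double bond. C7-N6 drops to a single bond in the same step.

What sits at those two atoms? C7 carries a methyl group, and N6 carries a phenyl ring with a fluorine para to N6.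

What is the molecule on the right that holds them? It is a secondary amine: N6 bears the former H1, the fluorophenyl ring and an ethyl group, whose methylene carbon is C7 with the former H5 on it.

What is left of the amine borane? On the left B5 and N1 each hold three hydrogens, with a formal negative charge on B5 and a formal positive charge on N1. On the right each holds two hydrogens, and both atoms are drawn without formal charge.

Throughout this class two molecules become two others; the geometries, the harmonic frequencies and the energies all come from one level, B3LYP-D3(BJ)/def2-SVP in the gas phase; both reaction energies are taken between the separate, relaxed molecules of the two sides, the reactant side's energy being taken off the product side's. In electronic energy the reaction energy is -29.7 kcal/mol, with zero-point energy -28.0 kcal/mol: this step's correction comes to +1.7 kcal/mol. The correction is a change in zero-point energy, the energy that every vibration keeps even at absolute zero: the product side's less the reactant side's. Across all classes, over 2,071 computed steps in which two molecules become two others (none larger than 23 non-hydrogen atoms), the median of the corrections is +1.2 kcal/mol and four in five fall between -0.2 kcal/mol and +1.8 kcal/mol; for a step whose class is not counted, that gives: electronic reaction energy plus 1.2 kcal/mol, margin 1.4 kcal/mol. A step run backwards has the opposite correction, though, so that estimate holds only for steps like those counted. The 127 steps counted for this class have their median correction at +1.7 kcal/mol, and four in five of the corrections lie between +1.3 kcal/mol and +2.1 kcal/mol; the step told here stands inside that range. To estimate the reaction energy with zero-point energy of a further step of this class, add 1.7 kcal/mol to its electronic reaction energy and allow 0.4 kcal/mol, as far as that range reaches from the median; a margin here is on the correction alone, not on the reaction energy's own accuracy. For this step the coarser estimate is -28.5 kcal/mol, the computed value -28.0 kcal/mol: 0.5 kcal/mol away, inside the coarser rule's margin of 1.4 kcal/mol. The class's rule on this step: -29.7 kcal/mol plus 1.7 kcal/mol gives -28.0 kcal/mol, which is the computed value to the tenth; of the two the class's rule lands nearer.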